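`c1(ccc(cc1)NC(=O)NC[C@@H]1[N:2](CCC[CH2:5][Br:7])[C@H](C(N2[C@H](CN)CCC2)=O)CC1)C(OC)=O`

The forecaster thought of the bromide-bearing arm on N2 at once on seeing this drawing: `c1(ccc(cc1)NC(=O)NC[C@@H]1[N:2](CCC[CH2:5][Br:7])[C@H](C(N2[C@H](CN)CCC2)=O)CC1)C(OC)=O>>C(=O)(Nc1ccc(C(=O)OC)cc1)NC[C@H]1CC[C@@H](C(N2[C@@H](CCC2)CN)=O)[N+:2]21CCC[CH2:5]2.[Br-:7]`. The drawing shows a displacement of bromide by an amine of the same chain, which closes a ring. The arm on N2 is a chain of four carbons, and its outermost carbon C5 bears Br7. The rest of the molecule carries a methyl ester on a benzene ring, a urea, an amide and a primary amine. N2-C5 forms and C5-Br7 breaks. The product has a new five-membered ring and a nitrogen with a formal positive charge, and bromide stands apart as the anion.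

The forecaster reasoned that making a cation and an anion from neutral partners would be costly in the gas phase. It expected the five-membered closure to help because only a few rotors would freeze. It reasoned that the short tether would keep N2, C5 and Br7 from lying in a straight line. It argued that the substituted carbons on both sides of N2 would make the attack harder, and that the amide carbonyl would weaken N2 slightly as a nucleophile. These effects should push the barrier up. The forecaster pictured the urea hydrogens and the primary amine folding toward the departing bromide and stabilising it. The carbonyl oxygens could also sit near the developing positive nitrogen. Such internal help should bring the barrier down appreciably, although the reactant might enjoy some folding of its own. The forecaster concluded with one figure for the barrier from this balance. In the forecaster's view the saddle point would be late and ion-pair-like, with C5-Br7 stretched and N2-C5 fairly advanced.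

OrbMol v2 (a neural network potential) provided energies and geometries. Numbers mean gas-phase free energy (1 atm, 298 K, low modes after Grimme), measured from the starting minimum. Closing the ring costs a 30.9 kcal/mol barrier. The blind forecast of 24.0 kcal/mol for the barrier came out 6.9 kcal/mol too low. Next comes a reaction energy of 1.7 kcal/mol, between the two end minima, the products staying together as an ion pair. The barrier belongs to a single initial conformer.

Now the two bonds. GFN2-xTB provided the Wiberg bond orders. The calculation yields N2-C5 with a bond order of 0.34 in the transition structure, beside C5-Br7 with a bond order of 0.54. For the carbon-bromine bond, the optimised structures show C5-Br7 measuring 1.95 Å in the path's first minimum, set against C5-Br7 at 2.52 Å at the saddle. The forecast of 2.52 Å for C5-Br7 proved right to the printed digit. The new ring bond comes with N2-C5 of length 1.51 Å at the path's product end, and with N2-C5 of length 2.02 Å in the transition state. The guess of 2.08 Å for N2-C5 lay 0.06 Å too long. The potential stands in for ωB97M-V in def2-TZVPD. The uphill reaction energy belongs to the gas phase. A polar solvent stabilises the ammonium and bromide ions, and there such a ring closure runs downhill.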